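The forecaster had the drawn structures of one reaction step in view, together with the bonds that change and the kind of calculation asked for, and it had no number from that calculation. The step is drawn as `N(SC([C@H](NC(C)=O)[C@]([NH2+:2]CCC)([O-:1])OCC(F)(F)F)(C)C)=O.[nH:4]1[c:7](=[O:8])cccc1>>N(=O)SC(C)(C)[C@H](NC(C)=O)[C@@]([NH:2]CCC)(OCC(F)(F)F)[OH:1].[OH:8][c:7]1[n:4]cccc1`. The drawing shows a proton relay via 2-pyridone which converts a zwitterionic tetrahedral adduct into the neutral form.

The substrate bears a formal negative charge on O1 and a formal positive charge on N2, and both atoms sit on the same carbon. H2 is bonded to N2. In the pyridone, H4 is bonded to N4 and O8 is doubly bonded to C7. Across the step O1-H4 forms and H2-O8 forms, while N2-H2 breaks and N4-H4 breaks; O8-C7 becomes a single bond.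

The forecaster reasoned that the charge separation would make the substrate very unstable. It reasoned that the alkoxide oxygen would be strongly basic. The forecaster expected the loss of the charge separation to release more energy than the pyridone would spend on becoming its hydroxy tautomer. The forecaster judged that the reactants would need little reorganisation. The reactant well should be shallow. The forecaster concluded that these features would keep the barrier down.

For the shape of the saddle point, the forecaster reasoned that the alkoxide would pull H4 first, and that its demand for a proton would be the main driving force. Charge developing on O8 should then draw H2 from N2. At the transition state N4-H4 should thus be stretched further than N2-H2, and that second bond should lie clearly beyond a normal ammonium bond.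

Both energies and geometries were computed with OrbMol v2 (a neural network potential). The scale is gas-phase electronic energy, from the reactant-side minimum, where nothing else is named; at the reactant end the molecules lie together as a single complex.

What is the energy balance between the two sides of the step? It comes out as a reaction energy of -2.1 kcal/mol between the path's two minima, the products staying together as one complex. And how high is the climb? The calculation puts it at a barrier of 4.6 kcal/mol. The blind forecast of 3.0 kcal/mol for the barrier lay 1.6 kcal/mol too low. The path was traced from one initial conformer.

Next come the two hydrogens in transit and the atoms on either side of them. The bond orders are Wiberg's, taken from GFN2-xTB. Around H4 the computed structure has a bond order of 0.37 for N4-H4 in the transition state and a bond order of 0.50 for O1-H4. Around H2 the corresponding figures are a bond order of 0.67 for N2-H2 and a bond order of 0.21 for H2-O8. The pyridone ring contributes a bond order of 1.36 for O8-C7.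

The lengths of the new bonds come next. H2-O8 at the saddle, 1.46 Å, is longer than O1-H4, 1.15 Å. The optimised products have O1-H4 measuring 0.99 Å at the end of the path and H2-O8 measuring 1.00 Å at the end of the path.

The two breaking bonds remain, each taken at both of its geometries. On N2 the calculation finds N2-H2 of length 1.04 Å at the path's reactant end and N2-H2 measuring 1.11 Å at the transition state. The forecast of 1.15 Å for N2-H2 ended up 0.04 Å too long. On the ring nitrogen N4 the optimised structures have an N4-H4 length of 1.05 Å in the path's first minimum and N4-H4 measuring 1.34 Å in the transition state. The guess of 1.35 Å for N4-H4 was 0.01 Å too long. The potential was built to copy ωB97M-V with def2-TZVPD. To agree with DFT on steps of this kind, the energy of the saddle point was lowered by three tenths of a kcal/mol.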